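I look at the drawn reactant first, here the phenyl member: `C[Si:7](C)(C)[N:2]([CH:4]=[O:8])c1ccccc1`. N2 carries three groups: the trimethylsilyl group through Si7, the formyl carbon C4, and an aryl ring. C4 holds one hydrogen and a double bond to O8. O8 stands two bonds from N2.

Now the change: `C[Si:7](C)(C)[N:2](c1ccccc1)[CH:4]=[O:8]>>C[Si:7](C)(C)[O:8]/[CH:4]=[N:2]/c1ccccc1`. Si7-O8 forms and Si7-N2 breaks. N2-C4 rises to a double bond and C4-O8 drops to a single bond. The silyl group ends up on oxygen, and every member runs this same reaction step.

What differs? I go through the structures one by one. The aryl ring on N2 is the one place that varies, and no substituent is bonded directly to Si7, N2, C4 or O8. I sort the rings by where the substituents stand, counting from the ring carbon that bears N2. The parent phenyl has none. Four members carry one group on the ring carbon opposite: 4-fluorophenyl, 4-chlorophenyl, 4-bromophenyl and 4-cyanophenyl. Four carry one group on a ring carbon two bonds from it: 3-fluorophenyl, 3-chlorophenyl, 3-cyanophenyl and 3-nitrophenyl. 3,5-difluorophenyl has fluorine on both such carbons. Pentafluorophenyl has fluorine on all five free ring carbons, including the two neighbours of the carbon that bears N2.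

Two things are open. How high is the barrier in each member? And which other quantity moves along with it, if any does?

I need a convention before any energy. Unless something else is named, an energy here is an electronic energy at ωB97M-V/def2-TZVP on geometries from B3LYP-D3(BJ)/def2-SVP in the gas phase, and a barrier is counted from the reactant at its lowest located minimum.

I take the members two at a time and settle each pair before moving on. I start here: the barrier in electronic energy above the reactant at its lowest located minimum at ωB97M-V/def2-TZVP//B3LYP-D3(BJ)/def2-SVP in the gas phase for the 3,5-difluorophenyl member, 18.2 kcal/mol, and that for the 4-bromophenyl member, 18.5 kcal/mol, are about the same. Next pair: the barrier in electronic energy above the reactant at its lowest located minimum at ωB97M-V/def2-TZVP//B3LYP-D3(BJ)/def2-SVP in the gas phase for the pentafluorophenyl member, 19.3 kcal/mol, and that for the 3-cyanophenyl member, 18.5 kcal/mol, are about the same. On to the third: the barrier in electronic energy above the reactant at its lowest located minimum at ωB97M-V/def2-TZVP//B3LYP-D3(BJ)/def2-SVP in the gas phase for the 4-fluorophenyl member, 18.8 kcal/mol, and that for the 4-cyanophenyl member, 18.2 kcal/mol, are about the same. Then the barrier in electronic energy above the reactant at its lowest located minimum at ωB97M-V/def2-TZVP//B3LYP-D3(BJ)/def2-SVP in the gas phase for the 3-chlorophenyl member, 18.6 kcal/mol, and that for the 3-fluorophenyl member, 18.4 kcal/mol, are about the same. The fifth pair is this: the barrier in electronic energy above the reactant at its lowest located minimum at ωB97M-V/def2-TZVP//B3LYP-D3(BJ)/def2-SVP in the gas phase for the phenyl member, 18.6 kcal/mol, and that for the 3-nitrophenyl member, 18.7 kcal/mol, are about the same. One member is left, with an 18.6 kcal/mol barrier in electronic energy above the reactant at its lowest located minimum at ωB97M-V/def2-TZVP//B3LYP-D3(BJ)/def2-SVP in the gas phase for the 4-chlorophenyl member. Over all eleven I note a range of 1.1 kcal/mol between the lowest and the highest value of the barrier in electronic energy above the reactant at its lowest located minimum at ωB97M-V/def2-TZVP//B3LYP-D3(BJ)/def2-SVP in the gas phase in the series. Beside it stands a range of 0.9 kcal/mol between the lowest and the highest value of the barrier in electronic energy above the reactant at its lowest located minimum at B3LYP-D3(BJ)/def2-SVP in the gas phase in the series.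

Now one quantity at a time, starting with the overall energy change in three different rings. I begin with a reaction energy for the phenyl member of 0.8 kcal/mol in electronic energy between the separate, relaxed molecules of the two sides at ωB97M-V/def2-TZVP//B3LYP-D3(BJ)/def2-SVP in the gas phase. Then comes a reaction energy for the pentafluorophenyl member of 1.3 kcal/mol in electronic energy between the separate, relaxed molecules of the two sides at ωB97M-V/def2-TZVP//B3LYP-D3(BJ)/def2-SVP in the gas phase. After that I take a reaction energy for the 4-cyanophenyl member of -0.7 kcal/mol in electronic energy between the separate, relaxed molecules of the two sides at ωB97M-V/def2-TZVP//B3LYP-D3(BJ)/def2-SVP in the gas phase.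

I turn to the bonds, and one more convention comes first. Charges are IAO charges and bond orders are Wiberg bond orders in the IAO basis, at B3LYP-D3(BJ)/def2-SVP.

What distances does the saddle point have? I write down 2.04 Å for Si7-O8 and 2.09 Å for Si7-N2 at the transition state of the phenyl member. Then I set down 2.05 Å for Si7-O8 and 2.13 Å for Si7-N2 at the transition state of the pentafluorophenyl member. Next I take 2.01 Å for Si7-O8 and 2.13 Å for Si7-N2 at the transition state of the 4-chlorophenyl member.

How far has each silicon bond come? Si7-O8 has made 53% of its change in bond order at the transition state of the phenyl member, and Si7-N2 has made 43% of its change in bond order. Si7-O8 has made 56% of its change in bond order at the transition state of the 4-chlorophenyl member, and Si7-N2 has made 46% of its change in bond order. I place the saddle point on the path: the transition state is central in all eleven members.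

Next comes the charge on N2, the atom that parts from Si7. I read N2 with a charge of -0.43 e at the reactant end of the path for the phenyl member, then N2 with a charge of -0.35 e at the transition state of the phenyl member. I go on to N2 with a charge of -0.43 e at the reactant end of the path for the pentafluorophenyl member, then N2 with a charge of -0.35 e at the transition state of the pentafluorophenyl member. I end with N2 with a charge of -0.43 e at the reactant end of the path for the 4-cyanophenyl member, then N2 with a charge of -0.35 e at the transition state of the 4-cyanophenyl member. I set this charge beside the barriers: across the series the barrier in electronic energy above the reactant at its lowest located minimum at ωB97M-V/def2-TZVP//B3LYP-D3(BJ)/def2-SVP in the gas phase shows no usable straight-line relation with the charge on N2 at the reactant end of the path.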